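The bonds to be made and broken are named by the atom labels of `[CH3:9][OH:4].COC[C:5](C(OC)OC)=[O:1]>>[CH2:9]=[O:4].COC[C@H:5](C(OC)OC)[OH:1]`. The step drawn here, read from left to right, is an uncatalysed transfer of two hydrogens from an alcohol to a carbonyl group. The alcohol is methanol, `[CH3:9][OH:4]`, and the carbonyl partner is the ketone `COC[C:5](=[O:1])C(OC)OC`. Two bonds form, H9-C5 and H4-O1, and two break, H9-C9 and O4-H4. In methanol, C9 carries three hydrogens, of which H9 is the one that moves, and O4 carries H4 and is otherwise bonded only to C9. C9 keeps its two unnamed hydrogens. H9 passes from carbon to carbon, from C9 to C5, while H4 passes from oxygen to oxygen, from O4 to O1. The C9-O4 bond rises to a double bond, and the C5-O1 bond drops to a single bond. C5 is the carbonyl carbon of the ketone. It bears no hydrogen as drawn and has two carbon neighbours: a methylene carbon that carries one methoxy group, and a methine carbon that carries two methoxy groups on the same atom, an acetal centre. Neither of these carbons takes part in a changing bond, and the three methoxy groups stand unchanged on both sides of the arrow. The products are formaldehyde, `[CH2:9]=[O:4]`, and the secondary alcohol `COC[C@@H:5]([OH:1])C(OC)OC`, in which C5 now bears the former H9 and a hydroxyl group made of O1 and the former H4; C5 has four different substituents and is drawn as a single enantiomer. Gas phase, electronic energies, barriers from the separated molecules; the geometries come from B3LYP-D3(BJ)/def2-SVP. 18.2 kcal/mol at B3LYP-D3(BJ)/def2-SVP, 25.7 kcal/mol at B3LYP-D3(BJ)/def2-TZVP: this step's barrier moves by +7.5 kcal/mol between the two. Over 75 steps of the class, computed alike, that change has a median of +5.4 kcal/mol; its middle eight tenths run from +4.5 kcal/mol to +6.1 kcal/mol: this step lies over the upper end of that span. A next step of this class computed alike: its barrier at B3LYP-D3(BJ)/def2-SVP plus the class's median, give or take 0.9 kcal/mol, is what to expect at B3LYP-D3(BJ)/def2-TZVP: it held in eight of ten or more of these steps. For this step the sum is 23.6 kcal/mol and the barrier at B3LYP-D3(BJ)/def2-TZVP 25.7 kcal/mol: 2.1 kcal/mol apart, outside the allowance; with nothing added the two barriers lie 7.5 kcal/mol apart; this step is one of the 75 steps counted.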